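`Fc1c(F)c(F)c(CC[S@@H+:8][SiH2-:6])c(F)c1F>>Fc1c(F)c(F)c(CC[S:8][SiH3:6])c(F)c1F`

`C1CCC(CC[S@@H+:8][SiH2-:6])C1>>C1CCC(CC[S:8][SiH3:6])C1`

As drawn, from left to right, either reaction is a shift of a hydrogen from sulfur to silicon in the Lewis adduct of a silylene with a single thiol molecule, the second half of the insertion into the S-H bond, computed in the gas phase.

The single change between the two structures is the ring at the end of the carbon chain: a pentafluorophenyl group in the pentafluorophenyl member, a cyclopentyl group in the cyclopentyl member. The pentafluorophenyl group is a benzene ring of six carbons, five of which bear fluorine while the sixth bears the chain. The cyclopentyl group is a saturated ring of five carbons, one of which bears the chain. In each reactant that chain consists of two methylene carbons and ends at S8. The sulfur atom S8 carries three substituents, namely the chain, the hydrogen H8 and the silicon atom Si6, and it is drawn with a formal positive charge. Si6 carries two hydrogens besides its link to S8 and is drawn with a formal negative charge. In both members the Si6-H8 bond forms and the S8-H8 bond breaks in the same step. S8 and Si6 are joined by a line on each side of the arrow. The changed group sits on neither reacting atom and on no atom next to one: the two methylene carbons stand between it and S8, and Si6 lies one atom beyond S8. Each product is neutral: S8 bears the chain and Si6, and Si6 bears three hydrogens.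

The barriers are given in electronic energy, in the gas phase; gaps of 1.0 kcal/mol or less are left uncalled; both members' barriers are counted from the reactant at its lowest located minimum; both levels use one set of geometries, optimised at B3LYP-D3(BJ)/def2-SVP. At B3LYP/def2-SVP the calculation gives 12.7 kcal/mol for the pentafluorophenyl member and 15.4 kcal/mol for the cyclopentyl member: the pentafluorophenyl member has the lower barrier, by 2.7 kcal/mol. At B3LYP-D3(BJ)/def2-SVP one finds a barrier of 15.3 kcal/mol for the pentafluorophenyl member and of 15.4 kcal/mol for the cyclopentyl member, a gap of 0.1 kcal/mol: too close to call. From B3LYP/def2-SVP to B3LYP-D3(BJ)/def2-SVP the pentafluorophenyl member's barrier moves by +2.6 kcal/mol and the cyclopentyl member's by 0.0 kcal/mol; the gap, the cyclopentyl member's barrier less the pentafluorophenyl member's, goes from +2.7 kcal/mol to +0.1 kcal/mol: a move of 2.6 kcal/mol. Over 157 counted pairs, made of 136 reactions of this class, the sizes of the moves have these medians: 0.8 kcal/mol for a barrier, 0.8 kcal/mol for a gap; for eight of ten gaps the move is 2.2 kcal/mol or less; of the 72 pairs with a called gap at B3LYP/def2-SVP the order is the same at B3LYP-D3(BJ)/def2-SVP for 31, the other way round for 7 and too close to call for 34; this pair is one of those counted. As for a further pair of this class, the estimate of the gap at B3LYP-D3(BJ)/def2-SVP is the gap at B3LYP/def2-SVP, to within 2.2 kcal/mol in eight cases of ten; the barriers themselves move no further in this class: 0.8 kcal/mol in the median against 0.8 kcal/mol; the 2.2 kcal/mol comes from the spread of the gaps' moves and says nothing of the error of either level. The gap of this pair moves by 2.6 kcal/mol, which lies beyond the 2.2 kcal/mol that covers eight cases of ten; the pentafluorophenyl member has the lower barrier at B3LYP/def2-SVP; at B3LYP-D3(BJ)/def2-SVP the two are too close to call.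

How often such an estimate holds was counted on some computed cases of the class; for further cases it may hold less often.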